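The first thought on seeing the structures goes to the ring carbon that takes the methyl radical: `c1(O)ccc(cc1)-c1nc(sc1)N[c:4]1cc(S(N)(=O)=O)c[cH:1][cH:7]1.[CH3:9]>>C1[C:4](Nc2nc(-c3ccc(cc3)O)cs2)[C@@H:7]([CH3:9])[CH:1]=CC=1S(=O)(=O)N`. As drawn, the step is an addition of a small carbon radical to a carbon of a six-membered aromatic ring. The ring of the substrate carries a sulfonamide group and, on C4, an amino nitrogen joined to a thiazole ring. C7 is bonded to C4 and to C1, and it carries one hydrogen. C7-C9 is the one new bond.

The forecaster reasoned that C7 would turn tetrahedral and that the ring would become a cyclohexadienyl radical. The forecaster pictured the spin spread over C4 and C1 and the sulfonamide-bearing carbon. The nitrogen on C4 should steady that spin directly. The thiazole group on that nitrogen should let its lone pair spread further. The sulfonyl group should add some help of its own. The forecaster judged the methyl radical nearly neutral, and it expected the ring to suit the radical reasonably well. The forecaster thought the amino group next to C7 would hinder the attack only slightly because C7 carries just a hydrogen.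

For the height of the step, the forecaster assumed that methyl addition to plain benzene would serve as the reference. It expected the groups on this ring to bring that electronic barrier down. The forecaster reasoned that free energy would add a penalty on top because two species become one. For the shape of the transition state, it expected the step to release some enthalpy, and it reasoned that the forming bond should stay long. The stabilising groups should keep that bond a touch longer.

As for the energies, the scale is gas-phase free energy (low modes after Grimme, 298 K, 1 atm), from the separate molecules. Both energies and geometries were obtained with a neural network potential named OrbMol v2.

Methyl addition at C7 has a 17.8 kcal/mol barrier. The blind guess of 17.0 kcal/mol for the barrier proved 0.8 kcal/mol too low. For the whole step the calculation shows a -7.3 kcal/mol reaction energy between the separate, relaxed molecules of the two sides. One initial conformer underlies the barrier.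

The ring bonds on either side of C7 come next, with C7-C4 of length 1.40 Å in the path's first minimum and C1-C7 at 1.38 Å at the reactant end of the path. The same pair shows C7-C4 at 1.42 Å at the transition state and C1-C7 at 1.41 Å at the saddle. The pair then stands at C7-C4 at 1.51 Å in the path's last minimum and C1-C7 at 1.50 Å in the path's last minimum. For the bond being made, the optimised structures have a C7-C9 distance of 1.54 Å at the path's product end and C7-C9 at 2.22 Å in the transition structure. The guess of 2.29 Å for C7-C9 proved 0.07 Å too long. The potential imitates ωB97M-V in def2-TZVPD. A shift fitted to DFT on steps of this kind raised the energy of the separated reactants by four tenths of a kcal/mol.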